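I start with the drawing, `CCC[CH2:4][OH:8].COC[N:9]=[CH2:2]>>CCC[CH:4]=[O:8].COC[NH:9][CH3:2]`. The alcohol is a primary one with an unbranched chain of four carbons. Its carbinol carbon C4 carries a propyl group, the oxygen O8, the hydrogen H4 and one further hydrogen, and O8 carries H8. The other molecule is an imine with a bare methylene end: C2 carries two hydrogens and is double-bonded to N9. On N9 sits a methoxymethyl group, which puts one carbon between N9 and the ether oxygen. Two hydrogens move from the alcohol to the imine in this step. At carbon, H4-C4 breaks and H4-C2 forms. At the heteroatoms, O8-H8 breaks and H8-N9 forms. The alcohol comes out as butanal: C4-O8 rises to a double bond, and O8 now bears no hydrogen. The imine comes out as a secondary amine: C2-N9 drops to a single bond, C2 is now a methyl carbon, and N9 bears the former H8.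

This reaction's class has a card (the numbers of one class's reactions, counted together), which rests on 54 reactions of our own computing; each is, as drawn, an uncatalysed transfer of two hydrogens from an alcohol to an imine; these reactions all pair an alkanol, a primary alcohol, or a secondary alcohol with a methyl group on the carbinol carbon, with an imine of formaldehyde, an N-methyl aldimine of another aldehyde or an imine of acetone; each holds 7 to 11 non-hydrogen atoms in all. All energies here are electronic, at ωB97M-V/def2-TZVP//B3LYP-D3(BJ)/def2-SVP in the gas phase, and a barrier is measured from the separated molecules. From 28.1 kcal/mol to 31.3 kcal/mol run the middle eight tenths of the card's barriers; the median of all is 29.4 kcal/mol. With each member left out in turn, the median of the others misses its barrier by 1.0 kcal/mol on the mean and comes within two kcal/mol for 85% of them. Left out in its turn, this reaction is given 29.5 kcal/mol. Computed for this reaction itself, the barrier is 27.9 kcal/mol. Of the card's barriers eight in ten fill a range, and this one lies under its lower end. The estimate stands 1.6 kcal/mol too high, which is larger than the 1.0 kcal/mol that the card errs by on the mean. At the saddle point, the card has H4-C2 between 1.51 Å and 1.54 Å in eight of ten reactions and estimates 1.53 Å; calculated: 1.53 Å; the card has H8-N9 between 1.10 Å and 1.16 Å in eight of ten reactions and estimates 1.14 Å; calculated: 1.19 Å; the card has H4-C4 between 1.26 Å and 1.29 Å in eight of ten reactions and estimates 1.28 Å; calculated: 1.25 Å; the card has O8-H8 between 1.32 Å and 1.47 Å in eight of ten reactions and estimates 1.38 Å; calculated: 1.30 Å.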